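`[n:6]1([c:10](-[c:1]2[cH:7]c(-c3cccc4c3cccc4)n[n:2]2[CH2:5]C)[cH:8]nc1)[CH3:4]`

A pyrazole ring and an imidazole ring are joined by the single bond C1-C10 in `[n:6]1([c:10](-[c:1]2[cH:7]c(-c3cccc4c3cccc4)n[n:2]2[CH2:5]C)[cH:8]nc1)[CH3:4]`. The origin of both energies and geometries is a neural network potential, OrbMol v2. The pyrazole ring presents C1 with its neighbours N2 and C7, and the imidazole ring presents C10 with its neighbours N6 and C8. A naphthyl group, attached to the pyrazole carbon bonded to C7, points away from the joint and travels with its ring. The step is a biaryl-type turn through the plane. Around C1-C10, N2 bears a methylene carbon, C7 bears a hydrogen, N6 bears a methyl group and C8 bears a hydrogen. Of the named hydrogen atoms, H5 belongs to the methylene carbon, H4 to the methyl group on N6, H7 to C7 and H8 to C8. The drawing leaves the path of the turn open. Which atoms face each other at the top of the barrier, how far does the angle between the rings travel, which hydrogen atoms meet, does the geometry at the joint alter, and what energy does the passage demand? At the top of the barrier N2 faces C8 and C7 faces N6. The twist of one ring against the other goes from about 50° in the starting form to 3° at the top of the barrier and to about 65° in the final form, and the torsion N2-C1-C10-N6 measures -177° at the top of the barrier. The potential mimics ωB97M-V/def2-TZVPD. On the edge where N2 faces C8, the closest contact at the top of the barrier is H5···H8 at 2.00 Å, and at the top of the barrier, where C7 meets N6, H7···H4 is down to 2.20 Å. C1-C10 stays at 1.46 Å throughout, and the angle C7-C1-C10 stays at 131° throughout. The two end forms carry the same drawing, with every bond intact. Gas-phase electronic energy is meant, counted from the starting minimum, where nothing else is named. The passage carries a 2.7 kcal/mol barrier in electronic energy and a barrier of 4.4 kcal/mol in free energy at 298 K, low modes after Grimme. The barrier belongs to a single initial conformer. The end lies at 0.2 kcal/mol in electronic energy against the start, which counts as level, and the free energy of the step at 298 K comes to -0.2 kcal/mol. Only this passage was computed, not the one that brings N2 past N6.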